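`CC/[CH:3]=[N+:6](/C)[O-:9].C1COC([C:5]#[N:7])O1`

We change one thing between these two structures: the group on C5. In one molecule that group is 1,3-dioxolan-2-yl, `C1COC([C:5]#[N:7])O1`; in the other it is trifluoromethyl, `FC(F)(F)[C:5]#[N:7]`. Each meets the same partner, `CC/[CH:3]=[N+:6](/C)[O-:9]`, and we can write both reactions out in full: `CC/[CH:3]=[N+:6](/C)[O-:9].C1COC([C:5]#[N:7])O1>>CC[C@@H:3]1[N:6](C)[O:9][C:5](C2OCCO2)=[N:7]1` and `CC/[CH:3]=[N+:6](/C)[O-:9].FC(F)(F)[C:5]#[N:7]>>CC[C@@H:3]1[N:6](C)[O:9][C:5](C(F)(F)F)=[N:7]1`.

Let us read the drawings together. O9-C5 forms. C3-N7 forms. C3-N6 drops to a single bond, and C5-N7 drops from a triple to a double bond. A ring of five atoms closes in the product. The changed group is attached directly to C5, an atom that gains a bond. N7, which takes the other new bond, is the neighbour of C5.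

That leaves us several questions for the board. How high is the barrier with each group? What do we find at C5 and O9, and what at N7? How evenly do the two new bonds change in each member? Where does each reaction end?

We start with the energies, and the level is ωB97M-V/def2-TZVP//B3LYP-D3(BJ)/def2-SVP in the gas phase, the energies are given in electronic energy and a barrier is counted from the separated molecules, unless something else is named. Now the barrier itself: from the 1,3-dioxolan-2-yl member to the trifluoromethyl member the barrier in electronic energy above the separated molecules at ωB97M-V/def2-TZVP//B3LYP-D3(BJ)/def2-SVP in the gas phase goes down by 4.9 kcal/mol, from 9.5 kcal/mol to 4.6 kcal/mol.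

Next we go to the two transition states, and charges are IAO charges and bond orders are Wiberg bond orders in the IAO basis, at B3LYP-D3(BJ)/def2-SVP. Where do they stand on the path? The transition state is early in both members. The two members are about the same in the mean share of their change in bond order that the two forming bonds have made and the charge on C3, all at the transition state.

We turn to C5, where the group stands, and the calculation has C5 with a charge of 0.14 e at the transition state of the 1,3-dioxolan-2-yl member and C5 with a charge of 0.12 e at the transition state of the trifluoromethyl member. Across the new O9-C5 bond we come to the oxygen, and the charge on O9 at the transition state of the 1,3-dioxolan-2-yl member, -0.43 e, is more negative than that at the transition state of the trifluoromethyl member, -0.40 e. Then we move to the nitrogen of the cyano group, the atom taking up C3-N7, and the charge on N7 at the transition state of the 1,3-dioxolan-2-yl member, -0.36 e, is more negative than that at the transition state of the trifluoromethyl member, -0.33 e.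

How evenly do the two bonds change? The synchronicity at the transition state of the trifluoromethyl member, 0.83, is smaller than that at the transition state of the 1,3-dioxolan-2-yl member, 0.91.

Each path ends in its ring, `CC[C@H]1N=C(C2OCCO2)ON1C` on one side and `CC[C@H]1N=C(C(F)(F)F)ON1C` on the other, and the reaction energy in electronic energy between the separate, relaxed molecules of the two sides at ωB97M-V/def2-TZVP//B3LYP-D3(BJ)/def2-SVP in the gas phase for the 1,3-dioxolan-2-yl member, -30.4 kcal/mol, is higher than that for the trifluoromethyl member, -34.5 kcal/mol.

We set a second pair of barriers beside the pair above: the barrier in electronic energy above the separated molecules at B3LYP-D3(BJ)/def2-SVP in the gas phase for the trifluoromethyl member, 2.3 kcal/mol, is lower than that for the 1,3-dioxolan-2-yl member, 6.4 kcal/mol.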